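Which groups sit on or next to the reacting atoms in `Cl[C:10]([CH:2]=[C:6]=[O:4])=[O:3].Fc1ccc([C:8]#[CH:9])cc1>>Fc1ccc(-[c:8]2[c:6](=[O:4])[cH:2][c:10](Cl)[o:3][cH:9]2)cc1`? The step drawn here, read from left to right, is a [4+2] cycloaddition of an alpha-oxoketene with an alkyne to a 4H-pyran-4-one.

Start with the alpha-oxoketene `[O:4]=[C:6]=[CH:2][C:10](=[O:3])Cl`. C6 is the central ketene carbon, doubly bonded to O4 and to C2. C2 carries one hydrogen and links the ketene to C10, the carbon of the acid chloride group, which bears chlorine and the carbonyl oxygen O3. The reacting ends of this molecule are O3 and C6, joined through C10 and C2.

What does the alkyne `[CH:9]#[C:8]c1ccc(F)cc1` bring to them? At its triple bond C9-C8, C8 bears the para-fluorophenyl group and C9 bears a hydrogen.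

Which bonds form? Two: O3 joins the hydrogen-bearing C9 in the new bond O3-C9, and C6 joins the aryl-bearing C8 in the new bond C6-C8.

What do the old multiple bonds become? O3-C10 drops to a single bond. C2-C6 drops to a single bond. C10-C2 rises to a double bond. C9-C8 is a double bond in the product.

What is the product? The molecule `[O:4]=[c:6]1[cH:2][c:10](Cl)[o:3][cH:9][c:8]1-c1ccc(F)cc1` has a six-membered ring with O3 as its ring oxygen. C6, across the ring from O3, carries O4 as a carbonyl oxygen, with the aryl-bearing C8 on one side and C2 with its hydrogen on the other. Chlorine on C10 stands next to O3.

A barrier is counted from the separated molecules; a solvent model enters by single points alone, on the geometries optimised in the gas phase; all barriers rest on electronic energies from B3LYP-D3(BJ)/def2-SVP. The barrier of this step is 20.3 kcal/mol in the gas phase, 22.8 kcal/mol in a conductor-like polarizable continuum model of acetonitrile, a shift of +2.5 kcal/mol with the change of medium. Across the 277 steps counted in this class, the median of the shifts is +2.6 kcal/mol, and +1.4 kcal/mol to +3.3 kcal/mol is the span of eight in ten; this step belongs to those counted and lies within that span. When a further step of the class is taken up, add 2.6 kcal/mol to its barrier in the gas phase to estimate the one in the conductor-like model of acetonitrile; that estimate has a margin of 1.2 kcal/mol, the span's greatest distance from the median; the margin is as wide as the shift scatters in the class and says nothing of a model's accuracy. For the step at hand, 20.3 kcal/mol plus 2.6 kcal/mol gives 22.9 kcal/mol; computed in the conductor-like model of acetonitrile, the barrier is 22.8 kcal/mol; the two lie 0.1 kcal/mol apart, inside the margin; had nothing been added, 2.5 kcal/mol would lie between the two. This step's gas-phase barrier is better taken from ωB97M-V/def2-TZVP, which on the same geometries gives 27.4 kcal/mol.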